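Which groups sit on or next to the reacting atoms of `Cl[C:8](=[CH2:4])[CH:2]=[O:5].CO[C:6](OC)=[CH2:9]>>CO[C:6]1(OC)[O:5][CH:2]=[C:8](Cl)[CH2:4][CH2:9]1`? In the unsaturated aldehyde, C8 carries a chlorine atom and is double-bonded to the methylene end C4. The same C8 is single-bonded to C2, the aldehyde carbon, which bears one hydrogen and a double bond to O5. In the other molecule, C6 carries two methoxy groups and is double-bonded to the methylene end C9.

Which atoms make up the two reacting units? The aldehyde offers a chain of four atoms, C4, C8, C2 and O5, with a double bond at each end and a single bond in the middle. The other molecule offers a pair of atoms, C6 and C9, joined by one double bond.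

Which new bonds join the two units? Two bonds form as drawn. C4-C9 forms between the two methylene ends. O5-C6 forms between the aldehyde oxygen and the carbon with the two methoxy groups. The chlorine and both methoxy groups stay where they are, and no bond breaks.

What becomes of the double bonds? C4-C8 drops to a single bond. C2-O5 drops to a single bond. C9-C6 drops to a single bond. C8-C2 rises to a double bond. So three double bonds go in and one comes out.

What does the product look like? The product `CO[C:6]1(OC)[CH2:9][CH2:4][C:8](Cl)=[CH:2][O:5]1` is a six-membered ring of five carbons and one oxygen. Going round it from the oxygen, the atoms run O5, C2, C8, C4, C9 and C6, and C6 closes back onto O5. The chlorine stands on C8, a carbon double-bonded to C2. C4 and C9 are two neighbouring methylene groups, and C6 now bears three oxygens: O5 and those of the two methoxy groups.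

How high is the barrier of this step?

Each number in a solvent rests on single points at the gas-phase geometries, in electronic energy at B3LYP-D3(BJ)/def2-SVP, and is set against the gas phase; the barrier is counted from the complex of the two partners; up to 0.5 kcal/mol counts as about the same. The calculation finds a barrier of 9.9 kcal/mol in the gas phase for this step.

In acetonitrile the conductor-like model lowers the barrier by 2.1 kcal/mol and SMD lowers it by 2.0 kcal/mol. In toluene the conductor-like model lowers the barrier by 1.1 kcal/mol and SMD lowers it by 0.9 kcal/mol. Acetonitrile leaves the barrier 1.0 kcal/mol below where toluene leaves it, both in the conductor-like model.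

Charges are IAO charges. The labelled atoms as drawn are C4, C8, C2 and O5 on the one side and C6 and C9 on the other: C4-C9 forms, O5-C6 forms, C4-C8 drops to a single bond, C2-O5 drops to a single bond, C9-C6 drops to a single bond and C8-C2 rises to a double bond. Signs aside, the labelled atoms bear 0.12 e more charge at the transition state than at the reactant end of the path. Take 100 steps computed alike whose labelled atoms bear over 0.10 e more charge, signs aside, at the transition state: acetonitrile in the conductor-like model lowers the barrier in 64 of them, leaves it about the same in 20 and raises it in 16; this step is among the 64 with the lower barrier; in SMD acetonitrile lowers this step's barrier.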